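`Fc1cccc(-[c:11]2[cH:3][cH:7]c[c:6]([O:9][CH2:1][CH:10]=[CH2:8])[cH:12]2)c1`

One bond to make, one to break: C12-C8 forms and O9-C1 breaks, in `Fc1cccc(-[c:11]2[cH:3][cH:7]c[c:6]([O:9][CH2:1][CH:10]=[CH2:8])[cH:12]2)c1>>Fc1cccc([C:11]2=[CH:3][CH:7]=C[C:6](=[O:9])[C@H:12]2[CH2:8][CH:10]=[CH2:1])c1`. The step drawn here, read from left to right, is a Claisen-type [3,3]-sigmatropic rearrangement of an allyl vinyl or allyl aryl ether, sulfide or amine.

Reading the reactant: O9 joins the ring carbon C6 to the allyl group, which runs C1, C10, C8, with its double bond between C10 and C8. C12 is the ring carbon between C6 and C11, and C11 carries the fluorophenyl ring. So the new bond ties C8, the methylene end of the allyl group, to C12. In the product C12 is a saturated ring carbon bearing one hydrogen and the allyl group, now joined through C8.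

The remaining changes can be read off the drawing. C6-O9 rises to a double bond, and C1-C10 rises to a double bond. C10-C8 drops to a single bond. C12-C6 and C11-C12 drop to single bonds, and so does C7-C3. C3-C11 rises to a double bond.

Open questions to carry along the path. Where does the transition state lie, and how high is it? In how many stages does the path run? Do C12-C8 and O9-C1 change together or one after the other? And where does the product end stand relative to the reactant end?

Conventions, for when I reread this: barriers are counted from the minimum at the reactant end of the path; unless something else is named they are given in electronic energy, in the gas phase, at B3LYP-D3(BJ)/def2-SVP. Also, by bond order is meant the Wiberg bond order in the IAO basis.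

The pair to look at is the new bond C12-C8 and the breaking bond O9-C1. On the climb, 26% into the stretch of the path in which the bonds change, the electronic energy at B3LYP-D3(BJ)/def2-SVP in the gas phase stands at 24.7 kcal/mol above the minimum at the reactant end of the path; C12-C8 is 2.45 Å long (bond order 0.12), O9-C1 is 1.77 Å long (0.67).

Next to look at is the top of the profile. The transition state comes at 54% of the stretch of the path in which the bonds change, and judged by how far the bond changes have come, the transition state is central. The climb to it comes out as a 32.8 kcal/mol barrier in electronic energy above the minimum at the reactant end of the path at B3LYP-D3(BJ)/def2-SVP in the gas phase. Right beside that stands a 38.8 kcal/mol barrier in electronic energy above the minimum at the reactant end of the path at ωB97M-V/def2-TZVP//B3LYP-D3(BJ)/def2-SVP in the gas phase. The optimised transition state has a chair ring of six atoms, C12, C8, C10, C1, O9 and C6; C11-C12, C7-C3 and C3-C11 lie outside it. As for the number of stages, the path runs in one stage.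

Now the sequence of the two bonds. Along the path O9-C1 changes before C12-C8. At the transition state, C12-C8 is less advanced than O9-C1. Along the stretch, O9-C1 reaches half of its change at 40% of the stretch of the path in which the bonds change, and C12-C8 reaches half of its change at 62% of that stretch.

The same two lengths are worth reading once the top is crossed. Next on the path, 73% into the stretch of the path in which the bonds change, the electronic energy at B3LYP-D3(BJ)/def2-SVP in the gas phase stands at 29.5 kcal/mol above the minimum at the reactant end of the path; C12-C8 is 1.98 Å long (bond order 0.61), O9-C1 is 2.30 Å long (0.14). The point at 73% of that stretch is not the path's end: its energy stands 19.1 kcal/mol above the minimum at the product end of the path. The step carries a reaction energy of 10.4 kcal/mol in electronic energy between the minima at the two ends of the path at B3LYP-D3(BJ)/def2-SVP in the gas phase.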